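Two bonds have to be made in `CC(=O)[C:7](C)=[N+:6]=[N-:8].COC[C:4](C)=[S:2]>>COC[C@@:4]1(C)[N:8]=[N:6][C@@:7](C)(C(C)=O)[S:2]1`: C7-S2 forms and N8-C4 forms. In the same step, C7-N6 drops to a single bond and S2-C4 drops to a single bond. All atoms of `CC(=O)[C:7](C)=[N+:6]=[N-:8]` and of `COC[C:4](C)=[S:2]` reappear in `COC[C@@:4]1(C)[N:8]=[N:6][C@@:7](C)(C(C)=O)[S:2]1`. In `CC(=O)[C:7](C)=[N+:6]=[N-:8]`, C7 bears a methyl group and an acetyl group and is bonded to N6, which in turn is bonded to the terminal N8; as drawn, N6 carries the formal positive charge and N8 the formal negative charge. In `COC[C:4](C)=[S:2]`, C4 bears a methyl group and a methoxymethyl group and is double-bonded to S2. The new bonds join the carbon end of the diazo unit, C7, to the sulfur S2, and its nitrogen end, N8, to the thiocarbonyl carbon C4. The carbonyl group on C7 and the ether oxygen in the side chain on C4 are drawn alike on both sides of the arrow. The product holds a five-membered ring. Going round it, S2 is bonded to C7, C7 to N6, N6 to N8, N8 to C4, and C4 back to S2. Both C4 and C7 are stereocentres in the drawn product.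

As drawn, from left to right, this step is a 1,3-dipolar cycloaddition of a diazo compound to a thiocarbonyl group.

The setting, unless another is named: electronic energy, B3LYP-D3(BJ)/def2-SVP, the gas phase, with a barrier measured from the complex of the two partners. The charges are IAO charges and the bond orders are of Wiberg's kind, in the IAO basis. Along the path the bonds change in one stage. Take the pairs C7 with S2 and N8 with C4: 2% of the way along the stretch of the path in which the bonds change, the electronic energy at B3LYP-D3(BJ)/def2-SVP in the gas phase lies 5.9 kcal/mol above the complex of the two partners; C7-S2 measures 2.88 Å (bond order 0.05), N8-C4 measures 2.70 Å (0.06).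

Where does the transition state lie? 49% of the stretch of the path in which the bonds change lies before the transition state. Early or late is judged here by the bond orders: on average the two forming bonds have come 35% of their way at the transition state (early under 40%, late over 60%), which makes it early; the place on the way, in per cent of the stretch, is a second measure. In the optimised structure of the transition state the reacting atoms form a ring of five atoms, and the shape is s-cis: the oxygen of the non-reacting carbonyl group on C7 lies on the same side of its bond to C7 as the double bond C7-N6.

How high is the transition state? The calculation gives a barrier of 12.6 kcal/mol in electronic energy above the complex of the two partners at B3LYP-D3(BJ)/def2-SVP in the gas phase. Right beside it stands a barrier of 14.0 kcal/mol in electronic energy above the complex of the two partners at ωB97M-V/def2-TZVP//B3LYP-D3(BJ)/def2-SVP in the gas phase.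

Do C7-S2 and N8-C4 change together or one after the other? Along the path N8-C4 and C7-S2 change together. N8-C4 has made half of its change by 59% of the stretch of the path in which the bonds change, and C7-S2 has made half of its change by 61% of that stretch.

Then look again at C7 with S2 and N8 with C4: 96% of the way along the stretch of the path in which the bonds change, the electronic energy at B3LYP-D3(BJ)/def2-SVP in the gas phase lies 8.1 kcal/mol below the complex of the two partners; C7-S2 measures 2.00 Å (bond order 0.84), N8-C4 measures 1.55 Å (0.92). The path goes on beyond the point at 96% of that stretch: the energy there is still 5.0 kcal/mol above the minimum at the product end of the path. The step has a reaction energy of -13.1 kcal/mol in electronic energy between the minima at the two ends of the path at B3LYP-D3(BJ)/def2-SVP in the gas phase. B3LYP-D3(BJ)/def2-SVP puts this step's reaction energy too high: on the same geometries ωB97M-V/def2-TZVP gives -20.8 kcal/mol.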